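Bonds to account for, all in `[N-:5]=[N+:2]=[O:3].O=C1C=CC(=O)N1C[CH:6]=[CH2:4]>>O=C1C=CC(=O)N1C[C@@H:6]1[N:5]=[N:2][O:3][CH2:4]1`: O3-C4 and N5-C6 form, O3-N2 drops to a single bond, and C4-C6 drops to a single bond. One partner is nitrous oxide, a three-atom chain with N2 in the middle, N5 at one end and O3 at the other. It is drawn with two double bonds, a formal plus charge on N2 and a formal minus charge on N5. The other partner is N-allylmaleimide: a five-membered ring holding the imide nitrogen, two carbonyl groups and a ring double bond, with an allyl chain on that nitrogen. The reacting double bond is the one in the chain, C4-C6. C4 is a terminal methylene carbon, with two hydrogens on it. C6 carries one hydrogen and a methylene group, and that methylene links it to the imide nitrogen. What is new in the product is a neutral five-membered ring of O3, N2, N5, C6 and C4: C4 is now a ring methylene bonded to oxygen, and C6 is a ring carbon bearing nitrogen, its hydrogen and the methylene arm.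

This reaction's class has a card (a summary in numbers, counted over reactions of one class), which rests on 33 reactions of our own computing; each is, as drawn, a 1,3-dipolar cycloaddition of nitrous oxide to an alkene; without exception they pair nitrous oxide with N-allylmaleimide, or a monosubstituted or 1,1-disubstituted alkene; for each the path counted is the one that bonds the substituted carbon of the alkene to the nitrogen end of the dipole. Electronic energies throughout, at ωB97M-V/def2-TZVP//B3LYP-D3(BJ)/def2-SVP in the gas phase; barriers are measured from the separated molecules. The card's median barrier is 28.8 kcal/mol, and eight of ten of its barriers lie between 27.2 kcal/mol and 31.8 kcal/mol. The card checks itself: one member is left out and estimated by the median of the rest, and so each in turn; the mean miss is 1.6 kcal/mol, and for 73% of the members the estimate comes within two kcal/mol. The card's estimate for this reaction, made without it, comes to 28.8 kcal/mol. The calculation on this reaction itself puts the barrier at 28.9 kcal/mol. Among the card's barriers this one lies inside the span that holds eight of ten. The estimate came out 0.1 kcal/mol too low, a miss smaller than the card's mean error of 1.6 kcal/mol. At the saddle point, in eight of ten of the card's reactions O3-C4 measures between 1.97 Å and 2.07 Å; the card's estimate is 2.01 Å, the calculated length 2.04 Å; in eight of ten of the card's reactions N5-C6 measures between 2.02 Å and 2.07 Å; the card's estimate is 2.05 Å, the calculated length 2.01 Å.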